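Bonds to make and break, by label, in `N[CH:5]=[O:8].C=C[CH:7]([CH:9]=C)[NH2:2]>>C=[CH:9][CH:5](N)[OH:8].[H]/[N:2]=[CH:7]/C=C`: C5-C9 and O8-H2 to make, C7-C9 and H2-N2 to break. The steps of one class all share one pattern of changing bonds between the same elements; in this step a carbon-carbon bond forms, a hydrogen-oxygen bond forms, a carbon-carbon bond breaks, a hydrogen-nitrogen bond breaks, a carbon-nitrogen single bond becomes a double bond and a carbon-oxygen double bond becomes a single bond; the members are steps that start from two molecules, taken from a public data set and computed anew. Of a structure only the changing bonds, and which of them have an atom in common, decide on membership; 10 non-hydrogen atoms is the largest member's size.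

Notes on who is who. One molecule is formamide: C5 carries the amino group and a hydrogen, and O8 is the carbonyl oxygen, double-bonded to C5. The other is a primary amine: C7 carries N2, a hydrogen and two vinyl groups, and C9 is the inner carbon of one of those vinyl groups. N2 has two hydrogens, and H2 is the one that transfers. All the species are neutral as drawn, with no formal charge anywhere. The vinyl group on C9 leaves C7 for C5, taking its methylene end along, and H2 leaves N2 for O8. At the saddle point the reacting atoms form a ring of six atoms: C5, O8, H2, N2, C7 and C9. C5-O8 drops to a single bond. C7-N2 rises to a double bond. New in the products: an amino alcohol whose C5 now bears a vinyl group through C9 and a hydroxyl group made of O8 and the former H2, and an imine whose C7 has one vinyl group left and whose N2 has one hydrogen left.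

Electronic energies in the gas phase, barriers from the separated molecules; both levels on geometries from B3LYP-D3(BJ)/def2-SVP. Between B3LYP/def2-SVP and B3LYP-D3(BJ)/def2-SVP this step's barrier moves by -7.5 kcal/mol: from 69.7 kcal/mol to 62.2 kcal/mol. Of its class 98 steps are computed alike: for them that move has a median of -7.1 kcal/mol, and eight of ten lie between -8.4 kcal/mol and -5.4 kcal/mol: this step lies inside that span. For a next step of this class computed alike, add the class's median to its barrier at B3LYP/def2-SVP and allow 1.7 kcal/mol either way for the barrier at B3LYP-D3(BJ)/def2-SVP: it held in eight of ten or more of these steps. Left as it stands, this step's 69.7 kcal/mol at B3LYP/def2-SVP lies 7.5 kcal/mol from its barrier at B3LYP-D3(BJ)/def2-SVP; once the median is added the distance is 0.4 kcal/mol (the sum: 62.6 kcal/mol): within the allowance. This step is one of the 98 steps counted.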